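`C/[N:8]=[CH:6]/[O:9][C:1](=O)C1CCC1`

N8-C1 has to be made and O9-C1 has to be broken in the step `C/[N:8]=[CH:6]/[O:9][C:1](=O)C1CCC1>>C[N:8]([CH:6]=[O:9])[C:1](=O)C1CCC1`.

The step drawn here, read from left to right, is a Mumm rearrangement.

What stands on the left? One neutral molecule with a chain of four atoms at its centre: C1, O9, C6, N8, in that sequence. C1 is a carbonyl carbon, and it carries a cyclobutyl group. O9 bridges it to C6, which bears one hydrogen. C6 and N8 are doubly bonded, and N8 carries a methyl group.

What stands on the right? Again one neutral molecule, in which N8 is bonded to three carbons: the methyl carbon, C6 and C1. Two carbonyl groups therefore sit on the same nitrogen, which makes the product an imide. One of them is a formyl group, built from C6 and O9. The other is the cyclobutane carbonyl group, built around C1.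

What does the new bond join? N8-C1 closes across the chain and links its two ends, C1 and N8. O9-C1 is lost, and O9 is left with C6 as its one bonded neighbour.

What happens to the bonds between the two ends of the chain? C6-N8 drops to a single bond. C6-O9 rises to a double bond.

Both reaction energies are taken between the reactant and the product, each at its lowest located minimum, the reactant side's energy being taken off the product side's; a single level serves throughout, B3LYP-D3(BJ)/def2-SVP in the gas phase, for geometries and harmonic frequencies too; throughout this class one molecule becomes another.

This step has an electronic reaction energy of -22.5 kcal/mol; with zero-point energy it stands at -21.7 kcal/mol: a correction of +0.8 kcal/mol.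

Every vibration keeps some energy even at absolute zero, its zero-point energy; as many molecules leave as entered, and what changes is how stiff the vibrations are.

Class aside, over 14,077 computed steps in which one molecule becomes another, none larger than 26 non-hydrogen atoms, the corrections have their median at 0.0 kcal/mol; -0.9 kcal/mol to +1.8 kcal/mol holds four in five; a step of an unknown class can go by its electronic reaction energy alone, give or take 1.8 kcal/mol.

+0.9 kcal/mol is the median correction of 147 counted steps of this one class; four in five of them lie from +0.4 kcal/mol to +1.1 kcal/mol; this step lies inside that range.

Knowing the class sharpens the estimate: add 0.9 kcal/mol to the electronic reaction energy of a further step to reach the one with zero-point energy, margin 0.5 kcal/mol (how far that range reaches from its median); it is the correction's spread that the margin measures: how accurate the reaction energy is at this level is another matter.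

This step by the coarser rule: -22.5 kcal/mol unchanged, against -21.7 kcal/mol from the calculation, a gap of 0.8 kcal/mol, inside that rule's margin of 1.8 kcal/mol.

The class's rule yields -22.5 kcal/mol plus 0.9 kcal/mol, that is -21.6 kcal/mol, and leaves 0.1 kcal/mol to the computed -21.7 kcal/mol: inside the class's margin of 0.5 kcal/mol; of the two the class's rule lands nearer.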